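`C1CCC([N+:4]#[C-:9])C1.Cl[c:11]1[n:7][n:5][c:6](Cl)[n:2][n:8]1`

Each of the ring carbons C11 and C6 of the tetrazine carries a chlorine and sits between two ring nitrogens, and the end carbon C9 of the isocyanide is joined only to N4, which carries the cyclopentyl group. The reaction as drawn is `C1CCC([N+:4]#[C-:9])C1.Cl[c:11]1[n:7][n:5][c:6](Cl)[n:2][n:8]1>>Cl[C@:11]12[C:9](=[N:4]C3CCCC3)[C@:6](Cl)([N:5]=[N:7]1)[N:2]=[N:8]2`. The step drawn here, read from left to right, is a [4+1] cycloaddition of an isocyanide to a 1,2,4,5-tetrazine. Two bonds form, C9-C11 and C9-C6, in the same step.

The forecaster reasoned that the two chlorines would draw electron density from C11 and C6. It reasoned that this should leave those carbons open to attack by C9. The forecaster thought the four ring nitrogens would make the tetrazine an eager partner. From this one would expect an easy attack and a low barrier. The forecaster reasoned that two new sigma bonds would be gained at the cost of one pi component of the isocyanide. It judged that the cage of the product and its two azo units would be costly. The step should then run downhill, though not dramatically.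

For the figures that follow, energies are given in electronic energy at ωB97M-V/def2-TZVP//B3LYP-D3(BJ)/def2-SVP in the gas phase and a barrier is counted from the separated molecules, unless something else is named. How high is the climb for C9 to reach both ring carbons? The calculation finds a barrier that comes to 12.2 kcal/mol above the separated molecules, in electronic energy at ωB97M-V/def2-TZVP//B3LYP-D3(BJ)/def2-SVP in the gas phase. The blind forecast of 13.0 kcal/mol for the barrier in electronic energy above the separated molecules at ωB97M-V/def2-TZVP//B3LYP-D3(BJ)/def2-SVP in the gas phase turned out 0.8 kcal/mol too high, which counts as a hit.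

The same saddle point can be quoted in other ways. Next comes a barrier that comes to 12.8 kcal/mol above the separated molecules, in enthalpy at ωB97M-V/def2-TZVP//B3LYP-D3(BJ)/def2-SVP in the gas phase. The harmonic treatment of the free energy yields a barrier that comes to 24.7 kcal/mol above the separated molecules, in free energy (harmonic, 1 atm) at ωB97M-V/def2-TZVP//B3LYP-D3(BJ)/def2-SVP in the gas phase. The treatment of low modes after Grimme places each vibration's entropy between that of a harmonic oscillator and that of a free rotor, with softer vibrations closer to the rotor, while zero-point energy and enthalpy stay harmonic. With that treatment the saddle point stands at a barrier that comes to 26.1 kcal/mol above the separated molecules, in free energy (low modes after Grimme, 1 atm) at ωB97M-V/def2-TZVP//B3LYP-D3(BJ)/def2-SVP in the gas phase. Changing the standard state brings a barrier that comes to 24.2 kcal/mol above the separated molecules, in free energy (low modes after Grimme, 1 M) at ωB97M-V/def2-TZVP//B3LYP-D3(BJ)/def2-SVP in the gas phase.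

Turning to the method, keeping the structures of the saddle point and of the minima on both sides as B3LYP-D3(BJ)/def2-SVP gave them, the barrier in electronic energy above the separated molecules in the gas phase is 7.5 kcal/mol at B3LYP-D3(BJ)/def2-SVP, 8.1 kcal/mol at M06-2X/6-31G(d), 9.6 kcal/mol at ωB97X-D/def2-SVP, 13.8 kcal/mol at ωB97X-D/def2-TZVP and 12.2 kcal/mol at ωB97M-V/def2-TZVP.

Solvent comes at the end of the list. The barrier, counted from the separated molecules, rises by 2.1 kcal/mol on the way from the gas phase into the SMD (solvation model based on density) continuum model of acetonitrile, at B3LYP-D3(BJ)/def2-SVP, in electronic energy.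

Now for where the step leads. The step shows a -6.4 kcal/mol reaction energy between the separate, relaxed molecules of the two sides, in electronic energy at ωB97M-V/def2-TZVP//B3LYP-D3(BJ)/def2-SVP in the gas phase. The blind forecast of -18.0 kcal/mol for the reaction energy in electronic energy between the separate, relaxed molecules of the two sides at ωB97M-V/def2-TZVP//B3LYP-D3(BJ)/def2-SVP in the gas phase turned out 11.6 kcal/mol too low. The path shows a 5.2 kcal/mol reaction energy between the minima at the two ends of the path, in electronic energy at ωB97M-V/def2-TZVP//B3LYP-D3(BJ)/def2-SVP in the gas phase.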